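In the step `[N-:3]=[N+:5]=[O:8].CC(C)(C)[CH:4]=[CH2:7]>>CC(C)(C)[C@H:4]1[O:8][N:5]=[N:3][CH2:7]1`, the alkene carbon C4 carries a tert-butyl group and one hydrogen, while its partner C7 is a methylene end with two hydrogens. In the other molecule N5 stands in the middle, with N3 at one end and O8 at the other; as drawn, N3 has the formal negative charge and N5 the formal positive charge. O8 is the atom that meets C4, the carbon with the tert-butyl group, and N3 is the atom that meets C7. Two new bonds form, O8-C4 and N3-C7. C4-C7 drops to a single bond, and O8-N5 drops to a single bond. The product is a ring of five atoms, C4, O8, N5, N3 and C7, with the tert-butyl group on C4 as its one substituent.

As drawn, from left to right, this step is a 1,3-dipolar cycloaddition of nitrous oxide to an alkene.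

At the saddle point of this step the reacting atoms form a ring of five atoms. That saddle point and the minima on both sides were optimised at B3LYP-D3(BJ)/def2-SVP, the geometry's own level, and every other level here is a single point on those geometries. What does a change of level do to the barrier of this one saddle point, and how high does each level put it? And what becomes of the reaction energy? The discussion concerns these levels and this saddle point alone, and it names none of them as right.

Unless something else is named, barriers are counted from the separated molecules and given in electronic energy, in the gas phase, at B3LYP-D3(BJ)/def2-SVP. With that convention in place, the shifts come ahead of the barriers themselves. PBE0-D3(BJ)/def2-SVP has the basis set of the geometry's own level and another functional. From B3LYP-D3(BJ)/def2-SVP to PBE0-D3(BJ)/def2-SVP//B3LYP-D3(BJ)/def2-SVP the barrier, counted from the separated molecules, moves by 0.6 kcal/mol: the two values count as about the same; both barriers are in electronic energy in the gas phase. ωB97M-V/def2-TZVP has another functional and another basis set as well. From B3LYP-D3(BJ)/def2-SVP to ωB97M-V/def2-TZVP//B3LYP-D3(BJ)/def2-SVP the barrier, counted from the separated molecules, rises by 5.7 kcal/mol; both barriers are in electronic energy in the gas phase.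

Now the barriers themselves, in the same order, starting from the level of the optimisation. For this saddle point the calculation returns a barrier that comes to 21.6 kcal/mol above the separated molecules, in electronic energy at B3LYP-D3(BJ)/def2-SVP in the gas phase. The single point with the next level yields a barrier that comes to 22.2 kcal/mol above the separated molecules, in electronic energy at PBE0-D3(BJ)/def2-SVP//B3LYP-D3(BJ)/def2-SVP in the gas phase. The remaining level yields a barrier that comes to 27.3 kcal/mol above the separated molecules, in electronic energy at ωB97M-V/def2-TZVP//B3LYP-D3(BJ)/def2-SVP in the gas phase.

The two sides of the step are still open: the alkene and nitrous oxide on one side, the ring on the other. How far apart do they lie in energy? The optimised minima come out with a reaction energy that comes to -10.6 kcal/mol between the separate, relaxed molecules of the two sides, in electronic energy at B3LYP-D3(BJ)/def2-SVP in the gas phase. The single point with the next level returns a reaction energy that comes to -15.7 kcal/mol between the separate, relaxed molecules of the two sides, in electronic energy at PBE0-D3(BJ)/def2-SVP//B3LYP-D3(BJ)/def2-SVP in the gas phase. For the remaining level, the calculation arrives at a reaction energy that comes to -14.7 kcal/mol between the separate, relaxed molecules of the two sides, in electronic energy at ωB97M-V/def2-TZVP//B3LYP-D3(BJ)/def2-SVP in the gas phase.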